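In `C[SiH:4](C)[O:8]/[CH:2]=[CH:5]\[CH:9]=[N:6]\c1ccc(Br)cc1>>C[SiH:4](C)[N:6](c1ccc(Br)cc1)/[CH:9]=[CH:5]\[CH:2]=[O:8]`, the silicon atom Si4 carries two methyl groups and one hydrogen, and on the left its remaining bond runs to O8. The other reacting atom, N6, bears a phenyl ring with bromine para to the nitrogen. Between O8 and N6 lies a chain of three carbons, C2, C5 and C9, each with one hydrogen. As drawn, from left to right, this step is a 1,5-shift of a silyl group from oxygen to nitrogen.

The reactant `C[SiH:4](C)[O:8]/[CH:2]=[CH:5]\[CH:9]=[N:6]\c1ccc(Br)cc1` is a silyl enol ether and an imine in one molecule: O8 is singly bonded to C2, C2 is doubly bonded to C5, C5 is singly bonded to C9, and C9 is doubly bonded to N6. On this side N6 has two neighbours, C9 and the ring carbon, and O8 has two, Si4 and C2. The product `C[SiH:4](C)[N:6](/[CH:9]=[CH:5]\[CH:2]=[O:8])c1ccc(Br)cc1` is an aldehyde at C2 and an enamine at N6, with silicon on that nitrogen. N6-Si4 forms, which gives N6 three neighbours: Si4, C9 and the ring carbon. O8-Si4 breaks, which leaves C2 as the sole neighbour of O8. C2-O8 rises to a double bond, and C9-C5 rises to a double bond. N6-C9 drops to a single bond, and C5-C2 drops to a single bond.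

Reaction energies are differences between the reactant and the product, each at its lowest located minimum; the comparison is of electronic energies in the gas phase; one set of geometries, optimised at B3LYP-D3(BJ)/def2-SVP, serves both levels. From B3LYP-D3(BJ)/def2-SVP to B3LYP-D3(BJ)/def2-TZVP this step's reaction energy goes from 2.3 kcal/mol to 3.8 kcal/mol, a shift of +1.5 kcal/mol. In this class, with 38 steps counted, the shift has its median at +1.5 kcal/mol; +1.1 kcal/mol to +2.2 kcal/mol holds eight of ten; among those counted, this step lies inside that span. Given a further step of the class, the estimate of the reaction energy at B3LYP-D3(BJ)/def2-TZVP is the value at B3LYP-D3(BJ)/def2-SVP plus 1.5 kcal/mol, give or take 0.7 kcal/mol, that span's farthest reach from its median; that margin is on the change of level alone. Worked on this step, 2.3 kcal/mol plus 1.5 kcal/mol makes 3.8 kcal/mol: the value at B3LYP-D3(BJ)/def2-TZVP, to the tenth; taken over unchanged, the value at B3LYP-D3(BJ)/def2-SVP would lie 1.5 kcal/mol from the one at B3LYP-D3(BJ)/def2-TZVP.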